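The azide `CC[N:9]=[N+:3]=[N-:1]` carries an ethyl group on N9, and N3 stands in the middle of the chain, with N1 as its open terminal atom. The alkene `C[C:6](C(=O)C(F)(F)F)=[CH2:7]` has two quite different ends. C7 is a methylene end with two hydrogens, and C6 bears a methyl group and a trifluoroacetyl group and has no hydrogen at all.

These two partners can join in two ways, and two bonds form on each path. On the path named substituted carbon at substituted nitrogen, N9-C6 and N1-C7 form, and the product is `CC[N:9]1[N:3]=[N:1][CH2:7][C@:6]1(C)C(=O)C(F)(F)F`. There the ethyl-bearing nitrogen sits directly beside the carbon with the methyl and trifluoroacetyl groups. On the path named substituted carbon at terminal nitrogen, N9-C7 and N1-C6 form, and the product is `CC[N:9]1[CH2:7][C@@:6](C)(C(=O)C(F)(F)F)[N:1]=[N:3]1`. Here the ethyl-bearing nitrogen sits beside the methylene carbon instead. Either product contains a ring of five atoms, made up of N9, N3, N1, C6 and C7, and on both paths C6-C7 and N9-N3 each drop to a single bond.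

From the structures alone, a forecaster reasoned about the fork as follows. The forecaster reasoned that the trifluoroacetyl group would make the alkene a good electrophile. It reasoned that donation from the azide into the empty orbital of the alkene would govern the reaction. It reasoned that N9 would be the richest nitrogen for that donation. The forecaster thought that the acceptor orbital would have its largest lobe on C7. It argued that N9 joining C7 and N1 joining C6 would be the natural electronic match. The forecaster also reasoned that bringing N9 onto C6 would force the ethyl group against the methyl and trifluoroacetyl groups. The forecaster expected that the path with the substituted carbon at the terminal nitrogen would have the lower barrier, and it expected that the difference would be clear.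

Energies are given in electronic energy at ωB97M-V/def2-TZVP//B3LYP-D3(BJ)/def2-SVP in the gas phase, unless something else is named, and a barrier is counted from the separated molecules. The blind forecast that the substituted carbon at terminal nitrogen path would have the lower barrier holds: the barrier in electronic energy above the separated molecules at ωB97M-V/def2-TZVP//B3LYP-D3(BJ)/def2-SVP in the gas phase on the substituted carbon at terminal nitrogen path, 14.4 kcal/mol, is lower than that on the substituted carbon at substituted nitrogen path, 16.7 kcal/mol. Between the two saddle points, the barrier in electronic energy above the separated molecules at ωB97M-V/def2-TZVP//B3LYP-D3(BJ)/def2-SVP in the gas phase of the substituted carbon at terminal nitrogen path lies 2.3 kcal/mol below that of the substituted carbon at substituted nitrogen path. The blind forecast of 3.0 kcal/mol for the gap by which the substituted carbon at terminal nitrogen path would lie below the other, both barriers taken in electronic energy above the separated molecules at ωB97M-V/def2-TZVP//B3LYP-D3(BJ)/def2-SVP in the gas phase, came out 0.7 kcal/mol too large, which counts as a hit. The substituted carbon at terminal nitrogen path is favoured over the substituted carbon at substituted nitrogen path, of the paths computed.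

The geometries of the two saddle points come next. In each, the reacting atoms form a ring of five atoms, and the carbonyl group on C6 is s-trans. The bond orders are of Wiberg's kind, in the IAO basis and the charges are IAO charges, at B3LYP-D3(BJ)/def2-SVP. One saddle point has N9-C6 at 2.17 Å and N1-C7 at 1.99 Å at the transition state of the substituted carbon at substituted nitrogen path. N1-C7 is further along than N9-C6 at the transition state of the substituted carbon at substituted nitrogen path. On the two alkene carbons of that structure the calculation places 0.00 e on C6 at the transition state of the substituted carbon at substituted nitrogen path and -0.26 e on C7.

Turning to the rival structure, N9-C7 at the transition state of the substituted carbon at terminal nitrogen path, 2.00 Å, is shorter than N1-C6, 2.33 Å. Its two alkene carbons carry -0.07 e on C6 at the transition state of the substituted carbon at terminal nitrogen path and -0.22 e on C7. As for the position along the path, the transition state is early in both paths.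

Two further comparisons complete the case. For the products, the reaction energy in electronic energy between the separate, relaxed molecules of the two sides at ωB97M-V/def2-TZVP//B3LYP-D3(BJ)/def2-SVP in the gas phase on the substituted carbon at substituted nitrogen path, -26.1 kcal/mol, and that on the substituted carbon at terminal nitrogen path, -26.9 kcal/mol, are about the same. For the saddle points once more, the barrier in electronic energy above the separated molecules at B3LYP-D3(BJ)/def2-SVP in the gas phase on the substituted carbon at terminal nitrogen path, 7.7 kcal/mol, is lower than that on the substituted carbon at substituted nitrogen path, 9.1 kcal/mol.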